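`C[CH-:1][NH+:6]=[CH2:7].N[CH:2]=O`

Which bonds have to be made and which broken, among C1-C2, C7-H2 and C2-H2, in `C[CH-:1][NH+:6]=[CH2:7].N[CH:2]=O>>C[CH:1]([C:2](N)=O)[NH:6][CH3:7]`? A class here gathers steps in which the same bonds change; in this step a carbon-carbon bond forms, a carbon-hydrogen bond forms, a carbon-hydrogen bond breaks and a carbon-nitrogen double bond becomes a single bond; its fellow members are steps that start from two molecules, from a public data set, recomputed here. For the class it counts which bonds change and which of them share an atom, nothing else in the molecules; no member has more than 10 non-hydrogen atoms.

What does the molecule `[CH2:7]=[NH+:6][CH-:1]C` offer? It is a chain of three reacting heavy atoms, C1, N6 and C7, drawn as an ylide. C1 bears a methyl group, one hydrogen and the formal negative charge. N6 bears one hydrogen and the formal positive charge. C7 is a methylene end, doubly bonded to N6.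

What does its partner `N[CH:2]=O` offer? This is formamide. Its carbon, C2, bears an amino group, a doubly bonded oxygen and the hydrogen H2.

Where do the new bonds lie? C1-C2 forms between the carbon of the ylide that carries the negative charge and the carbonyl carbon of formamide. C2-H2 breaks, and C7-H2 forms, which gives H2 a partner in the other molecule, at the methylene end.

What is new in the product `[CH3:7][NH:6][CH:1](C)[C:2](N)=O`? C1 now bears the amide carbon C2, which has C1 where it had H2. C7 is now a methyl group on N6, and N6 is a neutral amine nitrogen. The formal charges of the ylide are gone.

One level throughout, B3LYP-D3(BJ)/def2-SVP, geometries and harmonic frequencies included; 298.15 K, ideal gases at 1 atm each; in this class two molecules meet at the saddle point; each barrier is taken from the separated molecules. The Gibbs free energy of activation is the electronic barrier plus the changes in zero-point energy and thermal enthalpy, plus the entropy term, which is minus the temperature times the change in entropy. This step's barrier is 14.3 kcal/mol in electronic energy and 26.3 kcal/mol in free energy: a correction of +12.0 kcal/mol. +12.9 kcal/mol is the entropy term by itself: where two molecules moved and turned freely, one unit does so at the saddle point, and the rest has become vibration. Four in five of 64 counted steps of the class show a correction from +8.0 kcal/mol to +11.4 kcal/mol, median +9.7 kcal/mol; this step's correction lies over that range. With 9.7 kcal/mol added, the electronic barrier met the barrier in free energy within 1.7 kcal/mol in at least four of five counted steps; the same serves for a further step of the class. On this step the rule predicts 24.0 kcal/mol, the calculation finds 26.3 kcal/mol, 2.3 kcal/mol away, outside the margin.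

How often such an estimate holds was counted on some computed cases of the class; for further cases it may hold less often.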